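At the reactant end of the path stands `[H]/N=[CH:9]\[C:1](C[CH:2]=[C:8](O)[OH:6])=N/[H]`, with every bond still as drawn. C1 is an imine carbon that carries the second imine carbon C9 on one side and a methylene group on the other. That methylene group leads to C2, and C2 is doubly bonded to C8, which bears two hydroxyl groups. One of these hydroxyl groups is O6 with its hydrogen H6.

The products are `[H]/N=[C:1]1/C[CH:2]1[C:8](O)=[O:6]` and `N=[CH2:9]`. Reading one side against the other, two bonds form and two bonds break. C9-H6 forms and O6-H6 breaks, so H6 passes from oxygen to carbon. C1-C9 breaks, which sets the small imine free, and C1-C2 forms, which closes a ring of three carbon atoms. C8-O6 rises to a double bond and C8-C2 drops to a single bond, so that a carboxylic acid group is left on the new ring. The reacting atoms form a ring of six atoms at the transition state.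

Three questions remain open after this reading of the structures. Do the four bonds change in one sweep or one after the other? Where on the path does the transition state lie? How high is the barrier?

Two conventions are needed for what comes next: bond orders are Wiberg bond orders in the IAO basis, and energies are given in electronic energy at B3LYP-D3(BJ)/def2-SVP in the gas phase, unless something else is named, and a barrier is counted from the minimum at the reactant end of the path.

The place to look at on the reactant side of the path is H6 between O6 and C9, along with the link from C1 to C9. In the calculation, 26% into the stretch of the path in which the bonds change, the electronic energy at B3LYP-D3(BJ)/def2-SVP in the gas phase stands at 51.2 kcal/mol above the minimum at the reactant end of the path; C9-H6 is 1.61 Å long (bond order 0.17), C1-C2 is 2.29 Å long (0.08), O6-H6 is 1.01 Å long (0.68), C1-C9 is 2.02 Å long (0.61).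

As for the saddle point, the transition state comes at 38% of the stretch of the path in which the bonds change. By the same count of bond changes, judged by how far the bond changes have come, the transition state is central.

Beyond the saddle point the interest turns to the ring closure, and so to the distance between C1 and C2. The computed path shows that 74% into the stretch of the path in which the bonds change, the electronic energy at B3LYP-D3(BJ)/def2-SVP in the gas phase stands at 47.2 kcal/mol above the minimum at the reactant end of the path; C9-H6 is 1.09 Å long (bond order 0.88), C1-C2 is 2.02 Å long (0.52), O6-H6 is 1.82 Å long (0.05), C1-C9 is 2.57 Å long (0.04).

The question of sequence can be put for the ring-closing bond against the bond that releases the imine. Here along the path C1-C2 lags behind C1-C9. For the form of the whole process, along the path the bonds change in one stage.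

There remains the height of the climb. The path's own top corresponds to a 67.0 kcal/mol barrier in electronic energy above the minimum at the reactant end of the path at B3LYP-D3(BJ)/def2-SVP in the gas phase. A single-point energy on the same geometries yields a 74.6 kcal/mol barrier in electronic energy above the minimum at the reactant end of the path at ωB97M-V/def2-TZVP//B3LYP-D3(BJ)/def2-SVP in the gas phase.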